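The groups on and next to the reacting atoms can be read from the drawing: `C/[N:8]=[CH:6]/[CH:5]=[CH:1]\[O:7][C:4](=O)N1CCCC1>>C[N:8](/[CH:6]=[CH:5]\[CH:1]=[O:7])[C:4](=O)N1CCCC1`. As drawn, from left to right, this step is a 1,5-shift of an acyl group from oxygen to nitrogen. On the left stands a carbamate. C4, the carbonyl carbon of the acyl group, bears the nitrogen of a pyrrolidine ring and is bonded to O7. O7 stands on a vinyl carbon, C1, whose double bond runs to C5. The far end of this conjugated chain is an imine: C6 is doubly bonded to N8, and N8 carries a methyl group and no hydrogen. On the right stands a urea, an isomer of the carbamate, whose two nitrogens are N8 and the pyrrolidine nitrogen, both attached to C4. The other end of the chain is now an aldehyde group, made up of C1 and O7. Neither molecule bears a formal charge. One bond is new on the product side: N8-C4 forms. One bond is gone: O7-C4 breaks. Along the chain the drawn double bonds exchange places: N8-C6 drops to a single bond, C6-C5 rises to a double bond, C5-C1 drops to a single bond, and C1-O7 rises to a double bond. N8 has two neighbouring atoms on the left and three on the right, while O7 is bonded to C1 alone on the right. Each reaction energy is the difference between the reactant and the product, each at its lowest located minimum: what the product side has, less what the reactant side has; geometries, harmonic frequencies and energies are all computed at B3LYP-D3(BJ)/def2-SVP in the gas phase; throughout this class one molecule becomes another. A correction of +0.6 kcal/mol leads from this step's reaction energy of -4.7 kcal/mol in electronic energy to -4.1 kcal/mol with zero-point energy. Zero-point energy is what vibrations hold even at absolute zero; no molecule is gained or lost here, so the correction reflects stiffer or softer vibrations, not more or fewer of them. Over all 14,077 computed steps in which one molecule becomes another, whatever their class, none larger than 26 non-hydrogen atoms, the correction has a median of 0.0 kcal/mol, and four in five lie between -0.9 kcal/mol and +1.8 kcal/mol; for any such step of a class not counted here the electronic reaction energy stands as the estimate; margin 1.8 kcal/mol. +0.8 kcal/mol is the median correction of 156 counted steps of this one class; four in five of them lie from +0.3 kcal/mol to +1.3 kcal/mol; this step's own correction lies inside that range. The reaction energy with zero-point energy of a further step of this class is estimated by its electronic reaction energy plus 0.8 kcal/mol, the margin being 0.5 kcal/mol, that range's farthest reach from its median; a margin here is on the correction alone, not on the reaction energy's own accuracy. This step by the coarser rule: -4.7 kcal/mol unchanged, against -4.1 kcal/mol from the calculation, a gap of 0.6 kcal/mol, inside that rule's margin of 1.8 kcal/mol. Worked with the class's median, -4.7 kcal/mol plus 0.8 kcal/mol comes to -3.9 kcal/mol, 0.2 kcal/mol from the computed -4.1 kcal/mol, inside the class's margin of 0.5 kcal/mol; the nearer estimate is the class's.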